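`COc1ccccc1[C:3](=[O:7])[CH2:5][SiH:8](C)C`

Si8-O7 has to be made and Si8-C5 has to be broken to get from one side to the other of `COc1ccccc1[C:3](=[O:7])[CH2:5][SiH:8](C)C>>COc1ccccc1[C:3]([O:7][SiH:8](C)C)=[CH2:5]`.

The step drawn here, read from left to right, is a 1,3-shift of a silyl group from carbon to oxygen.

The left side is a ketone with a silyl group on the carbon next to the carbonyl. Its carbonyl carbon, C3, carries an aromatic ring and the methylene carbon C5. O7 is the carbonyl oxygen, with a double bond to C3 and no other partner. The ring bears a methoxy group on the ring carbon next to the one holding C3. C5 has two hydrogens and a bond to silicon. Si8 carries two methyl groups and one hydrogen, a dimethylsilyl group.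

The right side is a silyl enol ether, an isomer of the ketone with the same atoms arranged differently. O7 is now an ether-type oxygen between C3 and Si8. C3-O7 drops to a single bond, and C5-C3 rises to a double bond. C5 ends up as a terminal methylene, with only its two hydrogens and C3 as partners. C3 holds the aromatic ring, O7 and C5.

The energies are electronic, in the gas phase; each reaction energy is taken between the reactant and the product, each at its lowest located minimum; one set of geometries, optimised at B3LYP-D3(BJ)/def2-SVP, serves both levels.

For this step the calculation gives a reaction energy of -4.1 kcal/mol at B3LYP-D3(BJ)/def2-SVP and of -7.0 kcal/mol at ωB97M-V/def2-TZVP: a shift of -2.9 kcal/mol.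

Over 203 counted steps of this class, shifts run from -2.6 kcal/mol to -0.4 kcal/mol in eight cases of ten, with a median of -1.8 kcal/mol; this step is among those counted and lies under that span.

For a further step in this class, the class's rule gives that step's reaction energy at ωB97M-V/def2-TZVP as the one at B3LYP-D3(BJ)/def2-SVP less 1.8 kcal/mol; 1.4 kcal/mol is the margin, that span's farthest reach from its median; what the margin covers is the shift's spread among the counted steps, not the error of either level.

On this step: -4.1 kcal/mol less 1.8 kcal/mol gives -5.9 kcal/mol, where ωB97M-V/def2-TZVP gives -7.0 kcal/mol; the two values lie 1.1 kcal/mol apart, inside the margin; since the margin is the span's longer side, a step beyond the end nearer the median can still lie inside it.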